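`CC(C)Cc1ccc(-[c:7]2[n:6][s:1][c:8](=O)[o:5]2)cc1`

The bonds at issue, C7-O5 and S1-C8, carry their atom labels in the reaction as drawn, `CC(C)Cc1ccc(-[c:7]2[n:6][s:1][c:8](=O)[o:5]2)cc1>>CC(C)Cc1ccc([C:7]#[N+:6][S-:1])cc1.O=[C:8]=[O:5]`. The step drawn here, read from left to right, is a loss of carbon dioxide from a 1,3,4-oxathiazol-2-one to a nitrile sulfide. The left side holds one molecule, `CC(C)Cc1ccc(-[c:7]2[n:6][s:1][c:8](=O)[o:5]2)cc1`, a five-membered heterocycle joined through one ring carbon to a benzene ring. That benzene ring bears an isobutyl group para to the heterocycle. The heterocycle runs C7, N6, S1, C8, O5 and closes back onto C7. C7 carries the benzene ring as its substituent, and C8 carries an exocyclic carbonyl oxygen. N6, S1 and O5 bear no substituent. The right side holds two molecules. One is the nitrile sulfide `CC(C)Cc1ccc([C:7]#[N+:6][S-:1])cc1`, an open chain of C7, N6 and S1 attached to the benzene ring at C7, with a formal positive charge on N6 and a formal negative charge on S1. The other is carbon dioxide, `O=[C:8]=[O:5]`, in which C8 stands between O5 and the carbonyl oxygen. C7-O5 breaks and S1-C8 breaks, which opens the ring at two places and separates the two products. No pair of atoms is bonded on the right that was unbonded on the left. C8-O5 rises to a double bond. C7-N6 is drawn as a triple bond on the product side. S1 ends as a terminal atom bonded to N6 alone, and O5 ends as a terminal atom bonded to C8 alone. Electronic energies in the gas phase are used throughout; both levels are run on one set of geometries, from B3LYP-D3(BJ)/def2-SVP; a reaction energy is the difference between the separate, relaxed molecules of the two sides. This step's reaction energy reads 14.5 kcal/mol at B3LYP-D3(BJ)/def2-SVP and 21.7 kcal/mol at ωB97M-V/def2-TZVP, a shift of +7.2 kcal/mol. In this class, with 261 steps counted, the median shift is +7.5 kcal/mol and eight of ten fall between +6.1 kcal/mol and +9.0 kcal/mol; this step, one of those counted, lies inside that span. For a further step in this class, the reaction energy at ωB97M-V/def2-TZVP is estimated as the one at B3LYP-D3(BJ)/def2-SVP plus 7.5 kcal/mol, allowing 1.5 kcal/mol (how far the span above reaches from its median); that margin is on the change of level alone. This step by the rule: 14.5 kcal/mol plus 7.5 kcal/mol comes to 22.0 kcal/mol, against 21.7 kcal/mol at ωB97M-V/def2-TZVP, 0.3 kcal/mol away, inside the margin.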